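How does this step run from its structures, and what should I allow for the barrier of a next step of its kind?

Let us take it from the drawing, `COC(=O)[C:3]#[N+:5][N-:9]C.N#C[C:1]#[C:8]C#N>>COC(=O)[c:3]1[n:5][n:9](C)[c:8](C#N)[c:1]1C#N`, and start with what sits at the reacting atoms. In `C[N-:9][N+:5]#[C:3]C(=O)OC`, C3 carries the methyl ester group and is joined by a triple bond to N5, which holds the formal positive charge. N5 is bonded to N9, which holds the formal negative charge and carries a methyl group. In `N#C[C:1]#[C:8]C#N`, C1 and C8 are the two ends of the triple bond, and each of them carries one cyano group.

As drawn, from left to right, this step is a 1,3-dipolar cycloaddition of a nitrile imine to an alkyne.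

Two bonds form, C3-C1 and N9-C8, and they close a pyrazole ring of five atoms. C3-N5 and C1-C8, both drawn triple on the left, stand as ring bonds on the right, and the formal charges on N5 and N9 are gone. In the ring, C3 now bears the ester group, N9 the methyl group, and C1 and C8 one cyano group each, while N5 bears no group.

On geometries from B3LYP-D3(BJ)/def2-SVP throughout: electronic energies in the gas phase, with barriers from the complex of the two partners. From B3LYP-D3(BJ)/def2-SVP to B3LYP-D3(BJ)/def2-TZVP this step's barrier goes from 5.6 kcal/mol to 6.0 kcal/mol: by +0.4 kcal/mol. Computed alike, 121 steps of its class show a median move of +0.8 kcal/mol; the middle eight tenths reach from 0.0 kcal/mol to +1.2 kcal/mol: this step lies inside that span. Take what B3LYP-D3(BJ)/def2-SVP gives for the barrier of a next step computed alike, add the class's median, and the result estimates the B3LYP-D3(BJ)/def2-TZVP barrier within an allowance of 0.8 kcal/mol: in eight of ten cases or more a counted step stayed within the allowance. If nothing is added, this step's barrier at B3LYP-D3(BJ)/def2-SVP is 0.4 kcal/mol off the one at B3LYP-D3(BJ)/def2-TZVP; once the median is added the distance is 0.4 kcal/mol (the sum: 6.4 kcal/mol): within the allowance. The 121 steps counted include this step.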